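`C[CH2:9][OH:6].FC(F)[C:8](c1ccncc1)=[O:2]`

Start with what sits where. C9 of ethanol carries a methyl group, the oxygen O6 and the hydrogen H9, and O6 carries H6. C8 of the ketone is double-bonded to O2. It also carries a difluoromethyl group and a pyridine ring, joined through the ring carbon opposite the ring nitrogen. Both fluorines sit on the carbon next to C8. The reaction as drawn: `C[CH2:9][OH:6].FC(F)[C:8](c1ccncc1)=[O:2]>>C[CH:9]=[O:6].FC(F)[C@H:8](c1ccncc1)[OH:2]`.

As drawn, from left to right, this step is an uncatalysed transfer of two hydrogens from an alcohol to a carbonyl group.

Two bonds form, H9-C8 and H6-O2. Two break, H9-C9 and O6-H6. As drawn, C9-O6 rises to a double bond and C8-O2 drops to a single bond. So H9 moves from C9 to C8, and H6 moves from O6 to O2.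

The forecaster pictured a single concerted event through one saddle point and expected one stage. The forecaster reasoned that the missing metal or acid should keep the barrier up. It expected the difluoromethyl group and the pyridyl ring to make C8 more electrophilic and to bring the barrier below the values for unactivated partners. The forecaster expected the light H6 to travel a short distance and to be accepted readily by O2. It expected H6-O2 to change before O6-H6. The forecaster expected a roughly thermoneutral step and therefore a central transition state.

Now to the calculation, with a note to self on conventions: unless something else is named, an energy here is an electronic energy at B3LYP-D3(BJ)/def2-SVP in the gas phase and a barrier is counted from the complex of the two partners. For the bonds, by bond order is meant the Wiberg bond order in the IAO basis.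

Take the two hydrogens H9 and H6 along the path: at 3% of the stretch of the path in which the bonds change, the electronic energy at B3LYP-D3(BJ)/def2-SVP in the gas phase is 11.1 kcal/mol above the complex of the two partners, with H9-C8 at 1.92 Å (bond order 0.05), H6-O2 at 1.67 Å (0.09), H9-C9 at 1.11 Å (0.88), O6-H6 at 0.98 Å (0.78).

How many stages does the path have? The blind forecast that the path would run in one stage holds: the path has a single stage.

Where does the transition state lie? The transition state is reached at 48% of the stretch of the path in which the bonds change. The blind forecast that the transition state would be central holds: early or late is judged here by the bond orders: on average the four forming and breaking bonds have come 49% of their way at the transition state (early under 40%, late over 60%), which makes it central; the place on the way, in per cent of the stretch, is a second measure.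

How high is that saddle point? The calculation gives a 32.3 kcal/mol barrier in electronic energy above the complex of the two partners at ωB97M-V/def2-TZVP//B3LYP-D3(BJ)/def2-SVP in the gas phase. Beside it stands a 28.0 kcal/mol barrier in electronic energy above the complex of the two partners at B3LYP-D3(BJ)/def2-SVP in the gas phase. The blind forecast of 36.0 kcal/mol for the barrier in electronic energy above the complex of the two partners at B3LYP-D3(BJ)/def2-SVP in the gas phase lies 8.0 kcal/mol over the calculated value.

Do H9-C9 and O6-H6 change one after the other? Along the path H9-C9 and O6-H6 change together. As for H6-O2 and O6-H6, the blind forecast that H6-O2 would change before O6-H6 along the path stays open: the calculation does not settle it.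

Back to the four bonds H9-C8, H6-O2, H9-C9 and O6-H6: at 50% of the stretch of the path in which the bonds change, the electronic energy at B3LYP-D3(BJ)/def2-SVP in the gas phase is 27.8 kcal/mol above the complex of the two partners, with H9-C8 at 1.30 Å (bond order 0.51), H6-O2 at 1.19 Å (0.45), H9-C9 at 1.38 Å (0.40), O6-H6 at 1.20 Å (0.43).

From the point at 50% of that stretch the energy has 31.9 kcal/mol yet to fall to the minimum at the product end of the path. The step has a -4.1 kcal/mol reaction energy in electronic energy between the minima at the two ends of the path at B3LYP-D3(BJ)/def2-SVP in the gas phase. At this level and between these minima, the step is more downhill than the roughly thermoneutral one the forecaster expected.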